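The forecaster thought of a cycloaddition run backwards on seeing this ring. I start from that thought and test it against the drawing. The reactant is `FC(F)[C:6]1=[CH:9][CH2:3][N:5]=[N:1][CH2:8]1`. Its ring has six atoms: C6, C9, C3, N5, N1 and C8. The difluoromethyl group sits on C6. C3 and C8 are the two saturated ring carbons. C3 is bonded to N5, and C8 is bonded to N1. The ring also holds two double bonds, one between the carbons C6 and C9 and one between the two nitrogens.

Now I go through the bonds one at a time. Two bonds break: C3-N5 and C8-N1. C9-C6 drops to a single bond. C3-C9 rises to a double bond. C6-C8 rises to a double bond. N1-N5 rises to a triple bond. The nitrogens leave as `N#N`, and the carbons remain as the diene `C=CC(=C)C(F)F`. That much I can read off the drawing, and I commit to it.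

Next I follow the forecaster's reasoning. The forecaster reasoned that the new triple bond and the conjugated diene should supply a very strong driving force. It reasoned that so strong a driving force would give a transition state resembling the reactant. The forecaster concluded that the transition state would be early. Both carbon-nitrogen bonds should then be stretched but should remain recognisable as bonds. The forecaster argued that the difluoromethyl group would make the two halves of the ring slightly unequal. It reasoned that C8-N1 should stretch slightly less than C3-N5. The forecaster judged that losing dinitrogen from this ring would be intrinsically easy, and that the barrier would lie well below that of a hydrocarbon counterpart. I write all of that down and leave it alone.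

Now I turn to the calculation. For everything below, energies are given in electronic energy at ωB97M-V/def2-TZVP//B3LYP-D3(BJ)/def2-SVP in the gas phase, unless something else is named, and a barrier is counted from the reactant at its lowest located minimum. I want the overall energy change of the step. Between the two sides stands a reaction energy of -35.0 kcal/mol in electronic energy between the separate, relaxed molecules of the two sides at ωB97M-V/def2-TZVP//B3LYP-D3(BJ)/def2-SVP in the gas phase. How high is the climb on the way there? The path runs in one stage. With the saddle point and the minima on both sides kept as optimised at B3LYP-D3(BJ)/def2-SVP, the barrier in electronic energy above the reactant at its lowest located minimum in the gas phase comes to 10.1 kcal/mol at B3LYP-D3(BJ)/def2-SVP, 9.2 kcal/mol at B3LYP-D3(BJ)/6-31G(d), 13.0 kcal/mol at PBE0-D3(BJ)/def2-TZVP, 14.4 kcal/mol at ωB97X-D/6-311+G(d,p) and 13.3 kcal/mol at ωB97M-V/def2-TZVP. The blind forecast of 23.0 kcal/mol for the barrier in electronic energy above the reactant at its lowest located minimum at ωB97M-V/def2-TZVP//B3LYP-D3(BJ)/def2-SVP in the gas phase was 9.7 kcal/mol too high.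

I move on to the geometry and take one breaking bond at a time. The optimised path has C3-N5 at 1.51 Å at the reactant end of the path and C3-N5 at 1.86 Å at the transition state. The forecast of 2.10 Å for C3-N5 was 0.24 Å too long. Now the other breaking bond. Here the path has C8-N1 at 1.50 Å at the reactant end of the path and C8-N1 at 1.82 Å at the transition state. The forecast of 2.05 Å for C8-N1 was 0.23 Å too long.

Lengths are one measure, and I want a second one. From here on, by bond order is meant the Wiberg bond order in the IAO basis, by charge the IAO charge, at B3LYP-D3(BJ)/def2-SVP. The two breaking bonds come to a C3-N5 bond order of 0.57 at the transition state and a C8-N1 bond order of 0.59. What about the carbon frame? It carries a C3-C9 bond order of 1.31, a C6-C8 bond order of 1.26 and a C9-C6 bond order of 1.53. Between the nitrogens stands an N1-N5 bond order of 2.37. How far has each breaking bond come? C3-N5 has covered 41% of the way to its product bond order. C8-N1 has covered 38% of the way to its product bond order. The two breaking bonds have made 39% of their change in bond order on average. C3-N5 and C8-N1 are about equally far along at the transition state. The step as a whole has a synchronicity of 0.96 at the transition state. The blind forecast that the transition state would be early holds: the transition state is early.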